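A: How high is the barrier for this step?

B: Take the drawing first. `[Rh+2:4]<-1<-2<-3<-4(<-[c]5([c]1([c]2(C)[c-]4([c]53C)C)C)C)([O:1]C(C)=[O:3])<-[n:6]1n(CCCC)c2-c([n+]([O-])c1-c1[cH:5]cc(o1)C)c(=O)n(C)c(=O)n2>>[Rh+2:4]<-1<-2<-3<-45(<-[c-]6(C)[c]1([c]4([c]2([c]63C)C)C)C)(<-[n:6]1c(-c2[c:5]5cc(o2)C)[n+]([O-])c2-c(n1CCCC)nc(n(c2=O)C)=O)<-[O:1]=C([OH:3])C`

A: What kind of step is it?

B: The drawing shows a metalation of an aromatic carbon by rhodium, with the proton passed to a bound carboxylate.

A: Where do the numbers come from?

B: A neural network potential named OrbMol v2 yielded both energies and geometries.

A: What sits on the metal?

B: In the starting complex Rh4 carries pentamethylcyclopentadienyl and acetate. Rh4 also holds N6, a nitrogen in a ring that carries a butyl group on the neighbouring nitrogen and an oxygen on another ring nitrogen. That same ring bears a furan with a methyl group, and C5 is the furan carbon that carries H5. O1 and O3 are the oxygens of the acetate.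

A: Which atoms move?

B: In the drawing Rh4-C5 and H5-O3 form while C5-H5 breaks. At the finish, Rh4, N6 and C5 lie in one ring, and the acetic acid stays on Rh4 through O1.

A: Is C5 already near the metal before the step begins?

B: At the start C5 touches Rh4, a contact that is not drawn.

A: Does the acetate open during this step?

B: Opening the carboxylate chelate comes before this step and is not in the barrier.

A: What charge does the system carry?

B: The system is a cation with one charge, computed without a counterion.

A: What does the shape do along the way?

B: Rh4-C5 stands at 2.22 Å at the top, against 2.60 Å at the outset and 2.03 Å at the finish. At the outset C5-H5 is 1.08 Å, at the top 1.34 Å. H5-O3 is 1.29 Å at the top and 0.98 Å at the finish. The angle C5-H5-O3 measures 172° at the top. Rh4-O1 stands at 2.10 Å at the top, against 2.05 Å at the outset and 2.16 Å at the finish.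

A: What level stands behind the energies?

B: OrbMol v2 imitates ωB97M-V/def2-TZVPD, and a small network taught at this level on similar steps corrected the electronic energies.

A: Then what is the answer to my first question?

B: Gas-phase electronic energy is meant, counted from the starting form. The step needs a climb of 12.0 kcal/mol to the saddle point. The barrier is that of one initial conformer.

A: And where does it end?

B: The second minimum sits 2.6 kcal/mol below the first. The finish then faces 14.6 kcal/mol for the reverse step.

A: What is missing from these figures?

B: The electronic energies hold no zero-point energy, while a hydrogen moves in this step.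

A: And the rest of the cycle?

B: The other steps of the cycle were left out.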